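`CO[C:7](=[CH2:8])/[CH:4]=[CH:9]/CCC/[CH:5]=[CH:1]/C`

Let us begin at the board with what the drawing gives us. C7 carries a methoxy group and sits inside the diene C8, C7, C4, C9. C8 is a bare methylene end. C1 carries a methyl group, and C5 is its alkene partner. C9 and C5 are tied to each other by a tether of three carbons.

We write the step out: `CO[C:7](=[CH2:8])/[CH:4]=[CH:9]/CCC/[CH:5]=[CH:1]/C>>CO[C:7]1=[CH:4][C@H:9]2CCC[C@@H:5]2[C@@H:1](C)[CH2:8]1`

As drawn, from left to right, this step is an intramolecular Diels-Alder reaction.

C8-C1 forms and C9-C5 forms. C7-C4 rises to a double bond, while C8-C7, C4-C9 and C1-C5 each drop to a single bond. The product as drawn carries a six-membered ring fused to a five-membered ring.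

What should we look for before any calculation? The forecaster reasoned that the methoxy group would help the cycloaddition somewhat. It reasoned that the alkene partner has no electron-withdrawing group, so polarization should be weak. The barrier would then sit in the ordinary thermal range, lowered only slightly by the tether and the methoxy group. The forecaster expected the short tether to need some twisting for the trans ring fusion. It expected the methyl group to add a little resistance at C8-C1. For the overall energy, the forecaster reasoned that trading two pi bonds for two sigma bonds would release a great deal, and that the new ring, the trans fusion and the lost diene conjugation would give part of it back.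

Now, how high is the climb? To fix our terms, here the level is ωB97M-V/def2-TZVP//B3LYP-D3(BJ)/def2-SVP in the gas phase, energies are told in electronic energy and a barrier is measured from the reactant at its lowest located minimum, save where something else is named. The calculation gives a 33.2 kcal/mol barrier at ωB97M-V/def2-TZVP//B3LYP-D3(BJ)/def2-SVP in the gas phase, in electronic energy, above the reactant at its lowest located minimum. The blind forecast of 28.0 kcal/mol for the barrier in electronic energy above the reactant at its lowest located minimum at ωB97M-V/def2-TZVP//B3LYP-D3(BJ)/def2-SVP in the gas phase was 5.2 kcal/mol too low.

Let us walk along the kinds of energy. The next rung is a 34.0 kcal/mol barrier at ωB97M-V/def2-TZVP//B3LYP-D3(BJ)/def2-SVP in the gas phase, in electronic energy with zero-point energy, above the reactant at its lowest located minimum. Beside it stands a 32.6 kcal/mol barrier at ωB97M-V/def2-TZVP//B3LYP-D3(BJ)/def2-SVP in the gas phase, in enthalpy, above the reactant at its lowest located minimum. Then comes a 37.3 kcal/mol barrier at ωB97M-V/def2-TZVP//B3LYP-D3(BJ)/def2-SVP in the gas phase, in free energy (harmonic, 1 atm), above the reactant at its lowest located minimum. On the smaller level, going from electronic energy to free energy (harmonic, 1 atm) at B3LYP-D3(BJ)/def2-SVP in the gas phase raises the barrier, counted from the reactant at its lowest located minimum, by 4.1 kcal/mol. Treating the low modes separately, we reach a 36.1 kcal/mol barrier at ωB97M-V/def2-TZVP//B3LYP-D3(BJ)/def2-SVP in the gas phase, in free energy (low modes after Grimme, 1 atm), above the reactant at its lowest located minimum. The matching step on the smaller level is this: going from electronic energy to free energy (low modes after Grimme, 1 atm) at B3LYP-D3(BJ)/def2-SVP in the gas phase raises the barrier, counted from the reactant at its lowest located minimum, by 2.9 kcal/mol.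

A standard state is the reference concentration or pressure at which a species is counted in a free energy, and for a dissolved species it is a reference concentration. With that reference in place we write a 37.3 kcal/mol barrier at ωB97M-V/def2-TZVP//B3LYP-D3(BJ)/def2-SVP in the gas phase, in free energy (harmonic, 1 M), above the reactant at its lowest located minimum. Its companion is a 36.1 kcal/mol barrier at ωB97M-V/def2-TZVP//B3LYP-D3(BJ)/def2-SVP in the gas phase, in free energy (low modes after Grimme, 1 M), above the reactant at its lowest located minimum.

So far the count has started at the reactant's lowest minimum. Another starting point lies at the end of the path itself, where the calculation has a 30.3 kcal/mol barrier at ωB97M-V/def2-TZVP//B3LYP-D3(BJ)/def2-SVP in the gas phase, in electronic energy, above the minimum at the reactant end of the path.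

Where does the step lead? The path ends with a reaction energy of -33.7 kcal/mol at ωB97M-V/def2-TZVP//B3LYP-D3(BJ)/def2-SVP in the gas phase, in electronic energy, between the minima at the two ends of the path. The geometry level gives a reaction energy of -29.9 kcal/mol at B3LYP-D3(BJ)/def2-SVP in the gas phase, in electronic energy, between the minima at the two ends of the path. The step also shows a reaction energy of -35.2 kcal/mol at ωB97M-V/def2-TZVP//B3LYP-D3(BJ)/def2-SVP in the gas phase, in electronic energy, between the reactant and the product, each at its lowest located minimum. The blind forecast of -36.0 kcal/mol for the reaction energy in electronic energy between the reactant and the product, each at its lowest located minimum at ωB97M-V/def2-TZVP//B3LYP-D3(BJ)/def2-SVP in the gas phase was 0.8 kcal/mol too low, which counts as a hit.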